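`[H]/N=[C:7](\[C:2](=O)O)[C:9](=[O:5])[NH2:6]`

Notes on this one, starting from the drawing. C7 is an imine carbon: it carries a doubly bound nitrogen with one hydrogen on it, and its two remaining bonds go to carbonyl carbons. One of them, C2, belongs to a carboxylic acid group, with its carbonyl oxygen and its hydroxyl. The other, C9, belongs to a primary amide group, with O5 as the carbonyl oxygen and N6 as the amino nitrogen. The whole step as drawn: `[H]/N=[C:7](\[C:2](=O)O)[C:9](=[O:5])[NH2:6]>>O=[C:2](O)[NH2:6].N=[C:7]=[C:9]=[O:5]`. Sorted by what happens to the bonds, this step stands with steps that start from one molecule, from two public data sets, recomputed at one level, in which likewise a carbon-nitrogen bond forms, a carbon-carbon bond breaks, a carbon-nitrogen bond breaks and a carbon-carbon single bond becomes a double bond. The class takes in which changing bonds share an atom and leaves out all else in a structure; in size the members go up to 10 non-hydrogen atoms.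

The reactant is a single open-chain molecule with three carbons in a row, C2, C7 and C9, and no ring as drawn. N6 is the atom that changes partner: C9-N6 breaks and C2-N6 forms. C2-C7 breaks as well, in the same step. C9-C7 rises to a double bond. At the saddle point four of the labelled atoms, C2, C7, C9 and N6, form a ring, and O5 lies outside it. Two molecules come out. One is carbamic acid, `[NH2:6][C:2](=O)O`, where C2 now bears N6 in place of C7. The other is `N=[C:7]=[C:9]=[O:5]`, a chain of cumulated double bonds running from the imine nitrogen through C7 and C9 to O5, where C7 and C9 each now bear two double bonds.

Measured from the minimum at the reactant end of the path, the two barriers share one level, B3LYP-D3(BJ)/def2-SVP, which also gave geometries and harmonic frequencies; the gas counts as ideal, 1 atm, 298.15 K; in this class one molecule passes through the saddle point. Zero-point energy, thermal enthalpy and entropy all change on the way up; the first two changes, and minus the temperature times the third, make the electronic barrier a free energy of activation. In free energy the barrier of this step reads 75.9 kcal/mol, in electronic energy 77.8 kcal/mol: they differ by the correction, -1.9 kcal/mol. 387 steps counted for the class: a median correction of -1.9 kcal/mol, four in five between -3.4 kcal/mol and -0.8 kcal/mol; this step's correction lies inside that range. An estimate for a further step of the class: its electronic barrier with 1.9 kcal/mol taken off, give or take 1.5 kcal/mol; at least four counted steps in five bear that out. On this step the rule predicts 75.9 kcal/mol, the calculation finds 75.9 kcal/mol, 0.0 kcal/mol away, inside the margin.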